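`CO[C:5](=[CH2:7])[CH2:1][CH2:3][C:6](c1ccccc1)=[CH2:9]`

The drawn reactant carries its two substituents on the inner carbons of its two alkene units: a methoxy group on C5 and a phenyl group on C6. C5 is doubly bonded to the methylene end C7 and singly bonded to C1. C6 is doubly bonded to the methylene end C9 and singly bonded to C3. C1 and C3, both methylene carbons, join the two halves. Each substituent thus stands next to the bond that breaks, C1-C3, and next to the bond that forms, C7-C9. As C7-C9 forms and C1-C3 breaks, C5-C1 rises to a double bond, as does C3-C6, while C7-C5 drops to a single bond, as does C6-C9. The step drawn here, read from left to right, is a Cope rearrangement. At the saddle point the reacting atoms form a ring of six atoms, in a boat shape.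

That saddle point and the minima on both sides were optimised at B3LYP-D3(BJ)/def2-SVP in the gas phase, and each other level here is a single point on those structures. How high is the barrier of this step, and by how much does the number differ from one level to the next? Barriers are counted from the reactant at its lowest located minimum; unless something else is named they are given in electronic energy, in the gas phase, at B3LYP-D3(BJ)/def2-SVP.

Begin with the dispersion term of the optimisation level: at B3LYP-D3(BJ)/def2-SVP, in electronic energy, the D3(BJ) dispersion term lowers the barrier, counted from the reactant at its lowest located minimum, by 2.1 kcal/mol. Next, going from B3LYP-D3(BJ)/def2-SVP to PBE0-D3(BJ)/def2-SVP//B3LYP-D3(BJ)/def2-SVP, in electronic energy in the gas phase, raises the barrier, counted from the reactant at its lowest located minimum, by 1.6 kcal/mol. Two levels remain. Going from B3LYP-D3(BJ)/def2-SVP to M06-2X/def2-TZVP//B3LYP-D3(BJ)/def2-SVP, in electronic energy in the gas phase, raises the barrier, counted from the reactant at its lowest located minimum, by 4.6 kcal/mol. Finally, going from B3LYP-D3(BJ)/def2-SVP to ωB97M-V/def2-TZVP//B3LYP-D3(BJ)/def2-SVP, in electronic energy in the gas phase, raises the barrier, counted from the reactant at its lowest located minimum, by 6.6 kcal/mol.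

Now the barriers themselves, level by level. The calculation assigns this step a barrier in electronic energy above the reactant at its lowest located minimum at B3LYP-D3(BJ)/def2-SVP in the gas phase that comes to 39.9 kcal/mol. The single points open with a barrier in electronic energy above the reactant at its lowest located minimum at B3LYP/def2-SVP//B3LYP-D3(BJ)/def2-SVP in the gas phase that comes to 41.9 kcal/mol. Next comes a barrier in electronic energy above the reactant at its lowest located minimum at PBE0-D3(BJ)/def2-SVP//B3LYP-D3(BJ)/def2-SVP in the gas phase that comes to 41.5 kcal/mol. The step then shows a barrier in electronic energy above the reactant at its lowest located minimum at M06-2X/def2-TZVP//B3LYP-D3(BJ)/def2-SVP in the gas phase that comes to 44.5 kcal/mol. Finally there is a barrier in electronic energy above the reactant at its lowest located minimum at ωB97M-V/def2-TZVP//B3LYP-D3(BJ)/def2-SVP in the gas phase that comes to 46.4 kcal/mol.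

Stripped of its labels, the product, `C=C(CCC(=C)c1ccccc1)OC`, is the same molecule as the reactant, `C=C(CCC(=C)c1ccccc1)OC`. What energy separates the two sides at each level? The step has a 0.0 kcal/mol reaction energy in electronic energy between the separate, relaxed molecules of the two sides at B3LYP-D3(BJ)/def2-SVP in the gas phase, and a 0.0 kcal/mol reaction energy in electronic energy between the separate, relaxed molecules of the two sides at B3LYP/def2-SVP//B3LYP-D3(BJ)/def2-SVP in the gas phase. It also has a 0.0 kcal/mol reaction energy in electronic energy between the separate, relaxed molecules of the two sides at PBE0-D3(BJ)/def2-SVP//B3LYP-D3(BJ)/def2-SVP in the gas phase, and a 0.0 kcal/mol reaction energy in electronic energy between the separate, relaxed molecules of the two sides at M06-2X/def2-TZVP//B3LYP-D3(BJ)/def2-SVP in the gas phase. Finally comes a 0.0 kcal/mol reaction energy in electronic energy between the separate, relaxed molecules of the two sides at ωB97M-V/def2-TZVP//B3LYP-D3(BJ)/def2-SVP in the gas phase.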